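`C[N-:1][N+:4]#[C:5]C(F)(F)F.C[Se][CH:2]=[CH2:3]`

The ring of five reacting atoms at the saddle point of this step, N1, N4, C5, C2 and C3, is drawn from the two partners of the reaction `C[N-:1][N+:4]#[C:5]C(F)(F)F.C[Se][CH:2]=[CH2:3]>>C[Se][C@@H:2]1[C:5](C(F)(F)F)=[N:4][N:1](C)[CH2:3]1`. One partner, `C[N-:1][N+:4]#[C:5]C(F)(F)F`, is a nitrile imine and supplies the chain N1, N4, C5. N1 carries a methyl group and a formal negative charge. N4, at the centre of the chain, carries a formal positive charge and is joined to C5 by a triple bond as drawn. C5 carries the trifluoromethyl group and no hydrogen. The other partner, `[CH2:3]=[CH:2][Se]C`, is methyl vinyl selenide and supplies the double bond C2-C3. C2 carries the selenium atom, with its methyl group, and one hydrogen; C3 is the methylene end.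

The chain has two ends and the double bond has two ends, and joining end to end closes a ring. The labels say which end meets which: C5-C2 forms and N1-C3 forms. C2-C3 drops to a single bond, and C5-N4, triple in the reactant as drawn, stands as a double bond in the product. N1-N4 is drawn single on both sides. The product, `C[Se][C@H:2]1[CH2:3][N:1](C)[N:4]=[C:5]1C(F)(F)F`, is a pyrazoline, a five-membered ring that runs from C2 through C5, N4, N1 and C3 back to C2. Its drawing bears no formal charges. The selenium group stands on the ring carbon bonded to C5, and the methyl group stays on N1. C2 is a stereocentre as drawn. No hydrogen changes its atom anywhere in the step. The drawings give the connectivity at both ends of the step; the height of the saddle point between them is a question for the calculation.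

No structure was relaxed in a solvent: each number there rests on single points at the gas-phase geometries and is set against the gas phase; energies are electronic, at B3LYP-D3(BJ)/def2-SVP, the barrier counted from the complex of the two partners; 0.5 kcal/mol or less counts as about the same. The calculation finds a barrier of 8.7 kcal/mol in the gas phase for this step. C2 and C3 are the two carbon atoms of the vinyl group as drawn. With the conductor-like model, acetonitrile raises the barrier by 0.3 kcal/mol; toluene raises it by 0.2 kcal/mol: both count as about the same as in the gas phase. With SMD, acetonitrile raises the barrier by 0.1 kcal/mol; toluene lowers it by 0.3 kcal/mol: both count as about the same as in the gas phase. For each solvent the two continuum models, the conductor-like one and SMD, give barriers within 0.5 kcal/mol of each other. Charges are IAO charges. The labelled atoms are N1, N4 and C5 of the nitrile imine and C2 and C3 of the selenide as drawn, and the bonds that change at them are C5-C2, N1-C3, C5-N4, C2-C3 and N1-N4. The labelled atoms bear 0.23 e less charge, whatever its sign, at the transition state than at the reactant end of the path. Take 100 steps computed alike whose labelled atoms bear over 0.10 e less charge, signs aside, at the transition state: acetonitrile in the conductor-like model lowers the barrier in 31 of them, leaves it about the same in 36 and raises it in 33; this step is among the 36 with about the same barrier; in SMD acetonitrile leaves this step's barrier about the same.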